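`N[CH:5]([C@@H:2](N)O)[C@@H:7](N)[OH:3]`

Four atoms, C2, C5, C7 and O3, make up the ring in which the bonds change in the reaction `N[CH:5]([C@@H:2](N)O)[C@@H:7](N)[OH:3]>>N[C@H:5]([OH:3])[C@H:7](N)[C@@H:2](N)O`. On the left, C5 carries an amino group and is bonded to both C2 and C7. C7 carries an amino group and the hydroxyl oxygen O3, and C2 carries an amino group and a hydroxyl group of its own. On the right, O3 stands on C5 and C2 is bonded to C7, while C5 and C7 stay joined. Each of the three carbons keeps its amino group. Two bonds form, C7-C2 and C5-O3. Two bonds break, C2-C5 and C7-O3. In the reactant, C7 and C2 are both bonded to C5, and O3 and C5 are both bonded to C7. So O3 and C2 trade places: O3 passes from C7 to C5, and C2 passes from C5 to C7.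

For all that comes next, the level is B3LYP-D3(BJ)/def2-SVP in the gas phase and the energies are given in electronic energy, unless something else is named; a barrier is counted from the minimum at the reactant end of the path. Further, bond orders are Wiberg bond orders in the IAO basis.

How long are C7-O3 and C2-C5 near the start of the stretch in which the bonds change, and how far apart are C7 and C2, and C5 and O3? In the calculation, 3% into the stretch of the path in which the bonds change, the electronic energy at B3LYP-D3(BJ)/def2-SVP in the gas phase stands at 27.0 kcal/mol above the minimum at the reactant end of the path; C7-C2 is 2.50 Å long (bond order 0.01), C5-O3 is 2.41 Å long (0.01), C2-C5 is 1.58 Å long (0.93), C7-O3 is 1.75 Å long (0.75).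

And where do the same pairs of atoms stand at the middle of that stretch? On the computed path, 50% into that stretch the energy stands at 94.0 kcal/mol; C7-C2 is 2.33 Å long (bond order 0.17), C5-O3 is 2.13 Å long (0.18), C2-C5 is 2.17 Å long (0.39), C7-O3 is 2.23 Å long (0.23).

Where does the transition state lie? The transition state comes at 53% of the stretch of the path in which the bonds change.

How high does the transition state stand? The climb comes out as a barrier of 94.7 kcal/mol in electronic energy above the minimum at the reactant end of the path at B3LYP-D3(BJ)/def2-SVP in the gas phase. Beside it stands a barrier of 99.3 kcal/mol in electronic energy above the minimum at the reactant end of the path at ωB97M-V/def2-TZVP//B3LYP-D3(BJ)/def2-SVP in the gas phase.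

How far have the four bonds come at that transition state, counted in bond order? The four forming and breaking bonds have made 49% of their change in bond order at the transition state, on average: by that measure (under 40% early, over 60% late) it is central; where it lies on the way, in per cent of the stretch, is another measure.

Do the bonds change together or one after the other? Along the path C7-O3 changes before C7-C2, and along the path C7-O3 changes before C5-O3. Taking the two bonds that break, C7-O3 is half changed at 34% of the stretch of the path in which the bonds change, and C2-C5 is half changed at 45% of that stretch. Taking the two bonds that form, C5-O3 is half changed at 65% of that stretch, and C7-C2 is half changed at 66% of that stretch. Along the path the bonds change in one stage.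

The point at 50% of the stretch of the path in which the bonds change is not the path's end: its energy stands 100.0 kcal/mol above the minimum at the product end of the path. The step has a reaction energy in electronic energy between the minima at the two ends of the path at B3LYP-D3(BJ)/def2-SVP in the gas phase that comes to -6.0 kcal/mol.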